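`[CH:3]#[N+:7][NH-:5].c1coc([C:4]#[CH:6])n1`

Student: if the group on C4 of the alkyne changes from oxazol-2-yl to 4-pyridyl, what happens to the barrier of this cycloaddition?

Tutor: Begin with the drawings, and read them slowly. The oxazol-2-yl member is `[CH:3]#[N+:7][NH-:5].c1coc([C:4]#[CH:6])n1>>c1coc(-[c:4]2[cH:3][n:7][nH:5][cH:6]2)n1`, and the 4-pyridyl member is `[CH:3]#[N+:7][NH-:5].c1cc([C:4]#[CH:6])ccn1>>c1cc(-[c:4]2[cH:3][n:7][nH:5][cH:6]2)ccn1`. Both start from the same dipole, `[CH:3]#[N+:7][NH-:5]`, with its carbon C3, its middle nitrogen N7 and its end nitrogen N5. In each alkyne the ring stands directly on C4, and C6 at the other end carries a hydrogen. Two bonds form, C3-C4 and N5-C6, and a new ring of five atoms closes. So the changed group sits on an atom that gains a bond. In the oxazol-2-yl member, C4 is joined to the ring carbon between oxygen and nitrogen. In the 4-pyridyl member, C4 is joined to the ring carbon opposite the nitrogen. Nothing else differs between the two reactions.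

From the structures alone, one would expect the barrier to hang on how well the alkyne accepts electron density from the dipole. The forecaster reasoned that the 4-pyridyl ring would withdraw through the whole conjugated path and would stabilise negative charge building at C4. The oxazol-2-yl ring was thought to pull more weakly, since its oxygen lone pair should push density back into the attached carbon. The forecaster expected the 4-pyridyl member to have the lower barrier, and it guessed a figure for the gap.

What follows is electronic energy at ωB97M-V/def2-TZVP on geometries from B3LYP-D3(BJ)/def2-SVP in the gas phase wherever nothing else is named, with each barrier counted from the separated molecules. The blind forecast that the 4-pyridyl member would have the lower barrier does not hold: the barrier in electronic energy above the separated molecules at ωB97M-V/def2-TZVP//B3LYP-D3(BJ)/def2-SVP in the gas phase for the oxazol-2-yl member, 4.8 kcal/mol, is lower than that for the 4-pyridyl member, 8.7 kcal/mol. On the size of the gap, the blind forecast of 1.2 kcal/mol for the gap by which the 4-pyridyl member would lie below the other, both barriers taken in electronic energy above the separated molecules at ωB97M-V/def2-TZVP//B3LYP-D3(BJ)/def2-SVP in the gas phase, came out 5.1 kcal/mol too large. Stated from one member to the other, the barrier in electronic energy above the separated molecules at ωB97M-V/def2-TZVP//B3LYP-D3(BJ)/def2-SVP in the gas phase of the 4-pyridyl member lies 3.9 kcal/mol above that of the oxazol-2-yl member.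

Now look at each transition state, one member at a time. In both, the reacting atoms form a ring of five atoms. The changed group stands on C4. The bond to ask about next is C3-C4, and then its partner N5-C6 at the other end of the alkyne. To compare their progress, one convention comes in: the bond orders are of Wiberg's kind, in the IAO basis, at B3LYP-D3(BJ)/def2-SVP. Take the oxazol-2-yl alkyne: at the transition state of the oxazol-2-yl member, C3-C4 and N5-C6 are about equally far along. The same question goes to the other alkyne: at the transition state of the 4-pyridyl member, N5-C6 and C3-C4 are about equally far along. Where on the path do these saddle points stand? The transition state is early in both members. Set side by side, the two members are about the same in the mean share of their change in bond order that the two forming bonds have made, the share of its change in bond order that C3-C4 has made, the share of its change in bond order that N5-C6 has made and the synchronicity, all at the transition state.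

With the ring closed, the reaction energy in electronic energy between the separate, relaxed molecules of the two sides at ωB97M-V/def2-TZVP//B3LYP-D3(BJ)/def2-SVP in the gas phase for the oxazol-2-yl member, -117.0 kcal/mol, is lower than that for the 4-pyridyl member, -111.6 kcal/mol. Return once more to the barriers: the barrier in electronic energy above the separated molecules at B3LYP-D3(BJ)/def2-SVP in the gas phase for the 4-pyridyl member, 6.2 kcal/mol, is higher than that for the oxazol-2-yl member, 2.4 kcal/mol.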